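Look at the drawing first: `C/[CH:2]=[CH:4]\[CH:9]=[CH2:1].C1CC([CH:3]=[O:8])C1>>C[C@@H:2]1[CH:4]=[CH:9][CH2:1][C@H:3](C2CCC2)[O:8]1`. A methyl group sits on C2, and C1 is a bare methylene end. C3 is the aldehyde carbon, it carries the cyclobutyl group, and O8 is its oxygen. Which bonds must change? C1-C3 forms and C2-O8 forms, so a six-membered ring closes. C3-O8 drops to a single bond, C1-C9 and C4-C2 each drop to a single bond, and C9-C4 rises to a double bond.

The step drawn here, read from left to right, is a hetero-Diels-Alder reaction of a diene with a heterodienophile.

How high should the climb be? The forecaster reasoned that an unactivated aldehyde would be a weak dienophile. The forecaster thought that the methyl group would help the diene only mildly. It reasoned that the cis methyl group would turn inward and add some cost. And the energy of the whole step? The forecaster reasoned that a carbon-oxygen partner should release less energy than an all-carbon one.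

Now to the calculation, where energies are given in electronic energy at ωB97M-V/def2-TZVP//B3LYP-D3(BJ)/def2-SVP in the gas phase and a barrier is counted from the separated molecules, unless something else is named. The path computed for this step runs through the exo saddle point. What does the climb come to? The calculation gives a barrier of 29.4 kcal/mol above the separated molecules, in electronic energy at ωB97M-V/def2-TZVP//B3LYP-D3(BJ)/def2-SVP in the gas phase. The blind forecast of 26.0 kcal/mol for the barrier in electronic energy above the separated molecules at ωB97M-V/def2-TZVP//B3LYP-D3(BJ)/def2-SVP in the gas phase was 3.4 kcal/mol too low.

You can quote the same saddle point in other kinds of energy. With zero-point energy you reach a barrier of 31.3 kcal/mol above the separated molecules, in electronic energy with zero-point energy at ωB97M-V/def2-TZVP//B3LYP-D3(BJ)/def2-SVP in the gas phase. Enthalpy gives a barrier of 30.3 kcal/mol above the separated molecules, in enthalpy at ωB97M-V/def2-TZVP//B3LYP-D3(BJ)/def2-SVP in the gas phase. Free energy comes in as a barrier of 44.7 kcal/mol above the separated molecules, in free energy (harmonic, 1 atm) at ωB97M-V/def2-TZVP//B3LYP-D3(BJ)/def2-SVP in the gas phase. Treat the low modes differently and you read a barrier of 45.3 kcal/mol above the separated molecules, in free energy (low modes after Grimme, 1 atm) at ωB97M-V/def2-TZVP//B3LYP-D3(BJ)/def2-SVP in the gas phase.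

What about the standard state? The standard state fixes the concentration to which a free energy refers, a pressure for a gas and a molar concentration for a dissolved species. On the molar footing you find a barrier of 42.8 kcal/mol above the separated molecules, in free energy (harmonic, 1 M) at ωB97M-V/def2-TZVP//B3LYP-D3(BJ)/def2-SVP in the gas phase. With the low modes treated as before, the figure is a barrier of 43.4 kcal/mol above the separated molecules, in free energy (low modes after Grimme, 1 M) at ωB97M-V/def2-TZVP//B3LYP-D3(BJ)/def2-SVP in the gas phase.

Where does the count start? Take the other starting point and you get a barrier of 32.4 kcal/mol above the complex of the two partners, in electronic energy at ωB97M-V/def2-TZVP//B3LYP-D3(BJ)/def2-SVP in the gas phase. In free energy the same zero gives a barrier of 35.0 kcal/mol above the complex of the two partners, in free energy (low modes after Grimme, 1 atm) at ωB97M-V/def2-TZVP//B3LYP-D3(BJ)/def2-SVP in the gas phase.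

How far apart do the two zeros lie? Counted from the complex of the two partners the barrier in electronic energy at B3LYP-D3(BJ)/def2-SVP in the gas phase is 4.5 kcal/mol higher than counted from the separated molecules. The depth of the complex is no sharp number here: in a double-zeta basis close partners borrow each other's basis functions, and that lowers both the complex and the transition state by a few kcal/mol against the separated molecules.

Now to where the step leads. The step delivers a -30.5 kcal/mol reaction energy between the separate, relaxed molecules of the two sides, in electronic energy at ωB97M-V/def2-TZVP//B3LYP-D3(BJ)/def2-SVP in the gas phase. The blind forecast of -20.0 kcal/mol for the reaction energy in electronic energy between the separate, relaxed molecules of the two sides at ωB97M-V/def2-TZVP//B3LYP-D3(BJ)/def2-SVP in the gas phase was 10.5 kcal/mol too high. The path shows a -27.2 kcal/mol reaction energy between the minima at the two ends of the path, in electronic energy at ωB97M-V/def2-TZVP//B3LYP-D3(BJ)/def2-SVP in the gas phase. The geometry level shows a -23.8 kcal/mol reaction energy between the minima at the two ends of the path, in electronic energy at B3LYP-D3(BJ)/def2-SVP in the gas phase.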